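`O=[N+]([O-])c1cccc([N:5]=[N+:2]=[N-:7])c1.C[C:9]#[C:4]Br`

Notes to self on this one. Two bonds have to be made, N5-C4 and N7-C9, and the drawing breaks no bond outright. The reaction as drawn: `O=[N+]([O-])c1cccc([N:5]=[N+:2]=[N-:7])c1.C[C:9]#[C:4]Br>>C[c:9]1[n:7][n:2][n:5](-c2cccc([N+](=O)[O-])c2)[c:4]1Br`.

Reading the left side: the azide is the chain N5, N2, N7, with N5 on the benzene ring, N2 carrying the formal plus charge and N7 the formal minus charge. A nitro group stands meta to N5 on that ring. The other partner is a chain of three carbons: a methyl group on C9, a triple bond between C9 and C4, and bromine on C4.

Reading the right side: N5, N2, N7, C9 and C4 make a five-membered ring. N5 keeps the benzene ring and is now bonded to C4, which keeps the bromine. N7 is now bonded to C9, which keeps the methyl group. So each end of the azide chain ends up bonded to one of the two carbons. N2-N7 and C4-C9 both stay on as ring bonds. The benzene ring and the nitro group come through the drawing unchanged.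

As drawn, from left to right, this step is a 1,3-dipolar cycloaddition of an azide to an alkyne.

Things to pin down from the calculation: where the reacting atoms stand on the path, where the saddle point lies, how high it is, and what the energy balance of the whole step comes to.

Conventions for these notes: what follows is electronic energy at B3LYP-D3(BJ)/def2-SVP in the gas phase wherever nothing else is named, with each barrier counted from the complex of the two partners. For the bonds, the charges are IAO charges and the bond orders are of Wiberg's kind, in the IAO basis.

Where do N5 and C4, and N7 and C9, stand on the climb? At 24% of the stretch of the path in which the bonds change the electronic energy at B3LYP-D3(BJ)/def2-SVP in the gas phase is 23.4 kcal/mol above the complex of the two partners, with N5-C4 at 2.30 Å (bond order 0.20), N7-C9 at 2.19 Å (0.25).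

Where does the transition state lie? The transition state lies at 28% of the stretch of the path in which the bonds change.

How high does that saddle point stand? The calculation gives a 23.6 kcal/mol barrier in electronic energy above the complex of the two partners at B3LYP-D3(BJ)/def2-SVP in the gas phase. The number to keep right beside it is a 27.3 kcal/mol barrier in electronic energy above the complex of the two partners at ωB97M-V/def2-TZVP//B3LYP-D3(BJ)/def2-SVP in the gas phase.

How far have the bond changes come at the transition state? Judged by how far the bond changes have come at the transition state, 21% on average (under 40% early, over 60% late), the transition state is early; the per cent of the stretch says where it lies on the way, which is another measure.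

Worth writing down as well: along the path the bonds change in one stage.

Now back to N5-C4 and N7-C9, on the other side of the saddle point. At 76% of the stretch of the path in which the bonds change the electronic energy at B3LYP-D3(BJ)/def2-SVP in the gas phase is 15.3 kcal/mol below the complex of the two partners, with N5-C4 at 1.77 Å (bond order 0.84), N7-C9 at 1.54 Å (1.02).

At 76% of that stretch the path is not yet at its end: the energy there lies 46.1 kcal/mol above the minimum at the product end of the path. The step as a whole has a reaction energy in electronic energy between the minima at the two ends of the path at B3LYP-D3(BJ)/def2-SVP in the gas phase that comes to -61.4 kcal/mol.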